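`c1ccc([N-:2][N+:1]#[CH:8])cc1.c1ccc([C:6]#[CH:7])nc1`

One molecule has a phenyl ring on N2, which carries the formal negative charge, and N1, with the formal positive charge, links N2 to C8, a carbon bearing one hydrogen. The other molecule has a pyridyl ring on C6 and a hydrogen on C7, and these two carbons share a triple bond. Drawn in full, the step is `c1ccc([N-:2][N+:1]#[CH:8])cc1.c1ccc([C:6]#[CH:7])nc1>>c1ccc(-[n:2]2[n:1][cH:8][c:6](-c3ccccn3)[cH:7]2)cc1`. As drawn, from left to right, this step is a 1,3-dipolar cycloaddition of a nitrile imine to an alkyne. The new bonds are C8-C6 and N2-C7. The product contains a five-membered ring that carries the phenyl and pyridyl groups.

From the structures the forecaster reasoned that the dipole was reactive and high in energy, since C8 carried only a hydrogen. It reasoned that the phenyl group would temper this reactivity a little. The forecaster expected the pyridyl ring to make the alkyne a good partner by lowering its empty orbital. It judged that joining C8 to the substituted C6 would be somewhat less favoured than the alternative, so it expected a barrier a little above the best value for this dipole. Distortion of the dipole and bending of the alkyne were expected to be the main costs. For the overall energy change the forecaster reasoned that two pi bonds would be traded for two sigma bonds. It expected the new ring conjugated with both aryl groups to add to the energy released.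

The setting, unless another is named: electronic energy, ωB97M-V/def2-TZVP//B3LYP-D3(BJ)/def2-SVP, the gas phase, with a barrier measured from the separated molecules. The calculation arrives at a 6.1 kcal/mol barrier above the separated molecules, in electronic energy at ωB97M-V/def2-TZVP//B3LYP-D3(BJ)/def2-SVP in the gas phase. Concerning the height of the barrier, the blind forecast of 13.0 kcal/mol for the barrier in electronic energy above the separated molecules at ωB97M-V/def2-TZVP//B3LYP-D3(BJ)/def2-SVP in the gas phase proved 6.9 kcal/mol too high. Zero-point energy enters next, with a 6.5 kcal/mol barrier above the separated molecules, in electronic energy with zero-point energy at ωB97M-V/def2-TZVP//B3LYP-D3(BJ)/def2-SVP in the gas phase. Enthalpy comes after it, as a 6.5 kcal/mol barrier above the separated molecules, in enthalpy at ωB97M-V/def2-TZVP//B3LYP-D3(BJ)/def2-SVP in the gas phase.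

The free energy of activation is the difference in free energy between the saddle point and the starting state, and it is the quantity that enters a rate. The harmonic treatment yields an 18.1 kcal/mol barrier above the separated molecules, in free energy (harmonic, 1 atm) at ωB97M-V/def2-TZVP//B3LYP-D3(BJ)/def2-SVP in the gas phase. Going from electronic energy to free energy (harmonic, 1 atm) at B3LYP-D3(BJ)/def2-SVP in the gas phase raises the barrier, counted from the separated molecules, by 12.0 kcal/mol. A change of standard state gives a 16.2 kcal/mol barrier above the separated molecules, in free energy (harmonic, 1 M) at ωB97M-V/def2-TZVP//B3LYP-D3(BJ)/def2-SVP in the gas phase. The treatment of low modes gives a 19.8 kcal/mol barrier above the separated molecules, in free energy (low modes after Grimme, 1 atm) at ωB97M-V/def2-TZVP//B3LYP-D3(BJ)/def2-SVP in the gas phase. With both changes in place the result is an 18.0 kcal/mol barrier above the separated molecules, in free energy (low modes after Grimme, 1 M) at ωB97M-V/def2-TZVP//B3LYP-D3(BJ)/def2-SVP in the gas phase.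

The count may also begin at the complex that the two partners form. From that zero the calculation reports a 14.1 kcal/mol barrier above the complex of the two partners, in electronic energy at ωB97M-V/def2-TZVP//B3LYP-D3(BJ)/def2-SVP in the gas phase. The same zero yields a 15.1 kcal/mol barrier above the complex of the two partners, in free energy (harmonic, 1 atm) at ωB97M-V/def2-TZVP//B3LYP-D3(BJ)/def2-SVP in the gas phase. The distance between the two zeros can be stated too. Counted from the complex of the two partners the barrier in electronic energy at B3LYP-D3(BJ)/def2-SVP in the gas phase is 11.1 kcal/mol higher than counted from the separated molecules. One caution: in a basis of this size each partner borrows the other's basis functions once the two are close, which lowers the complex and the transition state by a few kcal/mol against the separated molecules (basis-set superposition).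

What remains is where the step leads. The path shows a -105.0 kcal/mol reaction energy between the minima at the two ends of the path, in electronic energy at ωB97M-V/def2-TZVP//B3LYP-D3(BJ)/def2-SVP in the gas phase. The calculation also holds a -100.2 kcal/mol reaction energy between the minima at the two ends of the path, in electronic energy at B3LYP-D3(BJ)/def2-SVP in the gas phase. The molecules show a -113.9 kcal/mol reaction energy between the separate, relaxed molecules of the two sides, in electronic energy at ωB97M-V/def2-TZVP//B3LYP-D3(BJ)/def2-SVP in the gas phase. The blind forecast of -78.0 kcal/mol for the reaction energy in electronic energy between the separate, relaxed molecules of the two sides at ωB97M-V/def2-TZVP//B3LYP-D3(BJ)/def2-SVP in the gas phase proved 35.9 kcal/mol too high.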